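`c1ccc(-c2ccc(cc2)-c2nn[n:5]([C:7]([N:8]3[C@H:3]([CH2:1]Cc4ccccc4)[CH2:2][CH2:4][CH2:6][CH2:9]3)=O)c2)cc1C(O)=O`

The part that moves is the saturated ring of this molecule, the chain C9-C6-C4-C2-C3-N8, completed by the bond N8-C9: `c1ccc(-c2ccc(cc2)-c2nn[n:5]([C:7]([N:8]3[C@H:3]([CH2:1]Cc4ccccc4)[CH2:2][CH2:4][CH2:6][CH2:9]3)=O)c2)cc1C(O)=O`. Every ring member other than N8 is a carbon, and among those carbons C3 alone bears a substituent. From C3 hangs C1, the start of a short chain that ends in a phenyl ring, and the drawing gives C3 a fixed configuration. N8 carries the carbonyl carbon C7, whose oxygen stands beside the ring. On its far side C7 is bonded to N5, a nitrogen of a triazole ring. The triazole carries a benzene ring, which in turn carries another benzene ring bearing a carboxylic acid group. This aromatic arm lies outside the moving chain.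

The drawing fixes the bonds and leaves the folding open. Which chair does the ring start from, and which way does the chain on C3 point? Where does the ring go when it departs? Does the puckering deepen along the way? Does N8 stay trigonal, and does the link C7-N8 stay in a single plane? What does the step cost, and where does its end lie relative to its start?

The motion is a piperidine ring leaving its chair. The path is traced through the chair, the saddle point and the twist-boat. The origin of both energies and geometries is the neural network potential OrbMol v2. Shape comes first. The chair is the one in which C1 on C3 is equatorial. A chair stands at the start and a twist-boat at the end. The total pucker of the ring moves from 0.60 Å through 0.61 Å at the transition state to 0.80 Å. The angle sum at N8 goes from about 355° in the chair to 356° in the transition structure and to about 355° in the twist-boat. The departure from flat about C7-N8 measures about 5° at the saddle point. The potential approximates ωB97M-V/def2-TZVPD. The energies belong to the same path. Gas-phase electronic energy is meant, counted from the starting minimum. The ring makes a climb of 7.7 kcal/mol to the saddle point. The path began from a single starting conformer. The end lies 3.5 kcal/mol above the start. That leaves 4.2 kcal/mol for the reverse step. The inverted chair lies beyond this step and was left out.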